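`C=C/[CH:2]=[N+:7](\C)[CH2-:3].CCO[C:4]#[CH:9]`

C2-C4 and C3-C9 are the two bonds to be made in `C=C/[CH:2]=[N+:7](\C)[CH2-:3].CCO[C:4]#[CH:9]>>C=C[C@@H:2]1[N:7](C)[CH2:3][CH:9]=[C:4]1OCC`.

As drawn, from left to right, this step is a 1,3-dipolar cycloaddition of an azomethine ylide to an alkyne.

What are the two molecules on the left? One is the azomethine ylide, in which C2-N7 is a double bond. N7 carries a formal positive charge, and C3, a methylene end, carries a formal negative charge. The other is the alkyne, with C4-C9 as its triple bond and C9 as its terminal carbon.

What stands on the right? One neutral molecule with no formal charges, whose ring holds five atoms: C2, C4, C9, C3 and N7, in that order.

Which bonds are gone? None is lost outright. C2-N7 drops to a single bond. C4-C9, a triple bond on the left, stands as a double bond in the ring.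

What sits at the atoms that join? A vinyl group stands on C2, and C2 is a stereocentre in the product, drawn with one configuration. An ethoxy group stands on C4, an atom of the ring's double bond. C9 carries one hydrogen and C3 carries two. N7 carries a methyl group.

Each reaction energy is the difference between the separate, relaxed molecules of the two sides: what the product side has, less what the reactant side has; throughout this class two molecules become one; everything here is at B3LYP-D3(BJ)/def2-SVP in the gas phase, the geometries and harmonic frequencies too; free energies are for ideal gases at 298.15 K, each species at 1 atm. A correction of +18.6 kcal/mol leads from this step's reaction energy of -87.2 kcal/mol in electronic energy to -68.6 kcal/mol in free energy. The entropy term alone comes to +14.9 kcal/mol: the product is one molecule where two moved and turned freely, and that motion is now vibration; zero-point energy and thermal enthalpy make up the other +3.7 kcal/mol of the correction. Whatever the class, over 22,021 computed steps in which two molecules become one, the largest with 28 non-hydrogen atoms, the median correction is +18.1 kcal/mol, four in five from +16.1 kcal/mol to +19.7 kcal/mol; where no class is known, add 18.1 kcal/mol to the electronic reaction energy and keep a margin of 2.0 kcal/mol. That count is mostly of cycloadditions, though, and a whole class of any kind can lie outside its margin, often at about 15 kcal/mol. +17.9 kcal/mol is the median correction of 482 counted steps of this one class; four in five of them lie from +16.3 kcal/mol to +19.5 kcal/mol; this step's own correction lies inside that range. With the class known, add 17.9 kcal/mol to a further step's electronic reaction energy to get the one in free energy, with a margin of 1.6 kcal/mol, as far as that range reaches from the median; what the margin covers is the correction's spread, not the error of a reaction energy. For this step the coarser estimate is -69.1 kcal/mol, the computed value -68.6 kcal/mol: 0.5 kcal/mol away, inside the coarser rule's margin of 2.0 kcal/mol. With the class known, -87.2 kcal/mol plus 17.9 kcal/mol comes to -69.3 kcal/mol, which leaves 0.7 kcal/mol to the computed -68.6 kcal/mol, inside the class's margin of 1.6 kcal/mol; here the coarser rule comes nearer.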